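The bonds that change are read off the labelled reaction `CN1[C:7](=O)[C:9]1(C)/[CH:6]=[N:1]/N>>Cn1[c:7](=O)[n:1](N)[cH:6][c:9]1C`. The reactant is a three-membered lactam ring that carries a methyl group on its nitrogen, a second methyl group on its saturated ring carbon and, on that same carbon, a hydrazone side chain. The product is a five-membered cyclic urea with an amino group on one ring nitrogen. N1-C7 forms and C7-C9 breaks.

The Wiberg bond orders (IAO basis, at B3LYP-D3(BJ)/def2-SVP) of the bonds that change, each at the reactant end of the path, at the transition state and at the product end: N1-C7 0.02, 0.18, 1.09; C7-C9 0.84, 0.27, 0.02; N1-C6 1.80, 1.60, 1.10; C9-C6 1.02, 1.29, 1.65. C7-C9 joins the carbonyl carbon of the small ring to the ring carbon that bears the methyl group, and N1-C7 joins the imine nitrogen of the hydrazone to that carbonyl carbon; among the bonds that form or break the one furthest along at the transition state is C7-C9, which breaks, at 69% of its change in bond order; the one least far along is N1-C7, which forms, at 15%. The synchronicity at the transition state is 0.35: it is counted only over the bonds that form or break (N1-C7 and C7-C9), not over those that only change their order, and 1 would mean that all of them have gone through the same share of their change in bond order. C7-C9 and N1-C7 make up 50% and 50% of the stretching of the two forming and breaking bonds in the transition state's imaginary mode (307i cm-1): about even shares.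

The IAO charges on the labelled atoms, at B3LYP-D3(BJ)/def2-SVP, in e, again at the reactant end of the path, the transition state and the product end: N1 -0.16, -0.23, -0.07; C6 -0.07, -0.05, -0.15; C9 0.05, -0.07, 0.06; C7 0.44, 0.48, 0.45. C9 is the ring carbon bonded to the lactam nitrogen, to a methyl group and to the carbon-hydrogen unit of the hydrazone, and of the three places it is at the transition state that C9 is most negative: by 0.12 e against the reactant end of the path, by 0.13 e against the product end. The Wiberg orders of an atom's own changing bonds, summed at the reactant end of the path, then at the transition state, then at the product end: C9 (C7-C9 and C9-C6): 1.86, 1.56, 1.67, with its lowest value at the transition state. Where a labelled atom with two or more changing bonds is more negative at the transition state than at either end of the path, the sum of these bonds' orders is lowest at the transition state, by 0.10 or more against both ends, in 95 of every 100 such atoms in the steps computed for this set as this one was, neither lowest nor highest by that much in 5, and highest in 0; C9 belongs to the 95 with the lowest sum at the transition state. For the migration of the carbonyl carbon C7 through a ring of four reacting atoms, the calculation gives a barrier of 36.0 kcal/mol in electronic energy above the minimum at the reactant end of the path at ωB97M-V/def2-TZVP//B3LYP-D3(BJ)/def2-SVP in the gas phase.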